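`Cl[C:8]#[N+:5][O-:7].C[CH:1]=[S:4]`

Ring of five atoms to keep in view: C8, N5, O7, C1, S4, spread over the two partners of `Cl[C:8]#[N+:5][O-:7].C[CH:1]=[S:4]>>C[C@@H:1]1[O:7][N:5]=[C:8](Cl)[S:4]1`. One partner is a nitrile oxide, a short chain in which C8 is triple-bonded to N5, N5 carries the formal plus charge and O7, bonded to N5, carries the formal minus charge. Its one substituent is chlorine, on C8. The other partner is thioacetaldehyde: C1 double-bonded to S4, with a methyl group and one hydrogen on C1. Two bonds form, one at each end of the chain: C8-S4 closes at the carbon end, O7-C1 at the oxygen end. In the same step C8-N5 drops to a double bond and S4-C1 drops to a single bond. The product is a neutral ring of five atoms. In it the formal charges on N5 and O7 are gone, C8 bears S4 as its new neighbour, and C1, now bonded to O7, is a stereocentre.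

This reaction's class has a card (a summary in numbers, counted over reactions of one class), which rests on 34 reactions of our own computing; each is, as drawn, a 1,3-dipolar cycloaddition of a nitrile oxide to a thiocarbonyl group; these reactions all pair a nitrile oxide with thioformaldehyde, a thioaldehyde whose thioformyl group stands on a saturated carbon or an aromatic ring, or a thioketone; in all they have 5 to 10 non-hydrogen atoms. All energies here are electronic, at ωB97M-V/def2-TZVP//B3LYP-D3(BJ)/def2-SVP in the gas phase, and a barrier is measured from the separated molecules. The card's median barrier is 2.5 kcal/mol, and eight of ten of its barriers lie between 0.9 kcal/mol and 5.2 kcal/mol. Estimating each member by the median of all the others gives a mean absolute error of 1.2 kcal/mol, and 79% of the members come out within two kcal/mol. The card's estimate for this reaction, made without it, comes to 2.6 kcal/mol. Calculated, this reaction's barrier is 1.2 kcal/mol. The range of eight in ten of the card's barriers has this one inside it. By 1.4 kcal/mol the estimate is too high: a miss about as large as the card's mean error, 1.2 kcal/mol. At the saddle point, eight of ten of the card's reactions show C8-S4 at 2.45 Å to 2.55 Å; estimate 2.49 Å, calculation 2.55 Å; eight of ten of the card's reactions show O7-C1 at 2.28 Å to 2.46 Å; estimate 2.36 Å, calculation 2.43 Å.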